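How high is the barrier of this step, and how far does the number differ from one level of theory to the next?

Let us start with the drawing: `COCc1cc[c:7]([O:3][C:5](C)=[S:8])cc1>>COCc1cc[c:7]([S:8][C:5](C)=[O:3])cc1`. On the left, O3 stands between the ring carbon C7 and C5. C5 carries a methyl group and is double-bonded to S8. A methoxymethyl group stands para to C7, on the far side of the benzene ring. On the right, S8 stands on C7, and C5 still carries its methyl group, now with O3 as the doubly bonded atom. So the C7-S8 bond forms and the C7-O3 bond breaks. O3-C5 rises to a double bond, and C5-S8 drops to a single bond. The step drawn here, read from left to right, is a 1,3 shift of an aryl group from oxygen to sulfur in O-aryl thiono compounds.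

The saddle point and the minima on both sides were optimised at B3LYP-D3(BJ)/def2-SVP. Every other level is a single point on those geometries. Two questions are open. What height does each level give for the barrier? And what does each give for the reaction energy?

The level is B3LYP-D3(BJ)/def2-SVP in the gas phase, the energies are given in electronic energy and a barrier is counted from the reactant at its lowest located minimum, unless something else is named. The climb to the saddle point comes out as a barrier of 42.2 kcal/mol at B3LYP-D3(BJ)/def2-SVP in the gas phase, in electronic energy, above the reactant at its lowest located minimum. Now take the single points, one family of names after another. The first of them yields a barrier of 42.6 kcal/mol at B3LYP/def2-SVP//B3LYP-D3(BJ)/def2-SVP in the gas phase, in electronic energy, above the reactant at its lowest located minimum. With the other basis set in that family, the calculation arrives at a barrier of 42.1 kcal/mol at B3LYP/6-31G(d)//B3LYP-D3(BJ)/def2-SVP in the gas phase, in electronic energy, above the reactant at its lowest located minimum. The next name brings a barrier of 41.2 kcal/mol at PBE0-D3(BJ)/def2-TZVP//B3LYP-D3(BJ)/def2-SVP in the gas phase, in electronic energy, above the reactant at its lowest located minimum. The last family opens with a barrier of 46.6 kcal/mol at ωB97X-D/def2-SVP//B3LYP-D3(BJ)/def2-SVP in the gas phase, in electronic energy, above the reactant at its lowest located minimum. It closes with a barrier of 44.3 kcal/mol at ωB97X-D/6-311+G(d,p)//B3LYP-D3(BJ)/def2-SVP in the gas phase, in electronic energy, above the reactant at its lowest located minimum.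

Now the two ends of the step. The geometry's own level assigns a reaction energy of -10.9 kcal/mol at B3LYP-D3(BJ)/def2-SVP in the gas phase, in electronic energy, between the reactant and the product, each at its lowest located minimum. The first single point yields a reaction energy of -10.5 kcal/mol at B3LYP/def2-SVP//B3LYP-D3(BJ)/def2-SVP in the gas phase, in electronic energy, between the reactant and the product, each at its lowest located minimum. Next comes a reaction energy of -9.8 kcal/mol at B3LYP/6-31G(d)//B3LYP-D3(BJ)/def2-SVP in the gas phase, in electronic energy, between the reactant and the product, each at its lowest located minimum. The following name brings a reaction energy of -13.3 kcal/mol at PBE0-D3(BJ)/def2-TZVP//B3LYP-D3(BJ)/def2-SVP in the gas phase, in electronic energy, between the reactant and the product, each at its lowest located minimum. The last family opens with a reaction energy of -10.4 kcal/mol at ωB97X-D/def2-SVP//B3LYP-D3(BJ)/def2-SVP in the gas phase, in electronic energy, between the reactant and the product, each at its lowest located minimum. It closes with a reaction energy of -12.2 kcal/mol at ωB97X-D/6-311+G(d,p)//B3LYP-D3(BJ)/def2-SVP in the gas phase, in electronic energy, between the reactant and the product, each at its lowest located minimum.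

How far, then, does each barrier stand from that of the geometry's own level? Go through the levels in the same order. For the first pair, with B3LYP-D3(BJ)/def2-SVP as the reference, B3LYP/def2-SVP//B3LYP-D3(BJ)/def2-SVP moves the barrier, counted from the reactant at its lowest located minimum, by no more than 0.4 kcal/mol, in electronic energy in the gas phase: the two values count as about the same. For the second pair, with B3LYP-D3(BJ)/def2-SVP as the reference, B3LYP/6-31G(d)//B3LYP-D3(BJ)/def2-SVP moves the barrier, counted from the reactant at its lowest located minimum, by no more than 0.1 kcal/mol, in electronic energy in the gas phase: the two values count as about the same. Turning to the next name, with B3LYP-D3(BJ)/def2-SVP as the reference, PBE0-D3(BJ)/def2-TZVP//B3LYP-D3(BJ)/def2-SVP moves the barrier, counted from the reactant at its lowest located minimum, by no more than 1.0 kcal/mol, in electronic energy in the gas phase: the two values count as about the same. In the last family, with B3LYP-D3(BJ)/def2-SVP as the reference, ωB97X-D/def2-SVP//B3LYP-D3(BJ)/def2-SVP gives a barrier, counted from the reactant at its lowest located minimum, that is 4.4 kcal/mol higher, in electronic energy in the gas phase. And for its other member, with B3LYP-D3(BJ)/def2-SVP as the reference, ωB97X-D/6-311+G(d,p)//B3LYP-D3(BJ)/def2-SVP gives a barrier, counted from the reactant at its lowest located minimum, that is 2.1 kcal/mol higher, in electronic energy in the gas phase.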